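Let us start with the step as it stands on the board: `O=[C:5]=[CH:7]F.CC(C(C)C)=[C:4]=[O:3]>>C/C(C(C)C)=[C:4]1/[C@H:7](F)[C:5](=O)[O:3]1`. On the left we have two ketenes. In the fluorine-bearing partner, C5 carries a carbonyl oxygen and is double-bonded to C7, and C7 holds one fluorine and one hydrogen. In the other partner, C4 is double-bonded to O3 and also double-bonded to a carbon that holds a methyl group and an isopropyl group. So the fluorine sits directly on a reacting atom, C7, whereas the methyl and isopropyl groups sit one atom away from C4.

Now the right-hand side. The product as drawn holds a four-membered ring. Walking round it, we pass C4, C7, C5 and O3, and then return to C4. C5 keeps its outer carbonyl oxygen. C4 keeps its double bond to the carbon with the methyl and isopropyl groups, and that double bond now stands outside the ring. C7 still holds its fluorine and its hydrogen.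

As drawn, from left to right, this step is a [2+2] cycloaddition of two ketenes to a 4-alkylidene beta-lactone (the diketene type).

Let us write down what has to happen to the bonds. Two bonds form, C7-C4 and C5-O3. C7-C5 drops to a single bond, and C4-O3 drops to a single bond. Each partner therefore gives up one of its double bonds to the ring.

That leaves three things open. Where along the stretch of bond change does the transition state lie? How high is it? And do C7-C4 and C5-O3 change together or one after the other?

Two conventions go in the corner of the board. The level is B3LYP-D3(BJ)/def2-SVP in the gas phase and the energies are given in electronic energy, unless something else is named; a barrier is counted from the complex of the two partners. Alongside that, the bond orders are of Wiberg's kind, in the IAO basis and the charges are IAO charges.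

We walk along the path from the reactant end, keeping our eyes on the two distances between the partners, from C7 to C4 and from C5 to O3. Here is our opening stop on the path, with the atoms standing as follows.

3% into the stretch of the path in which the bonds change, the electronic energy at B3LYP-D3(BJ)/def2-SVP in the gas phase stands at 11.2 kcal/mol above the complex of the two partners; C7-C4 is 2.47 Å long (bond order 0.07), C5-O3 is 2.45 Å long (0.05).

Next we look for the top of the climb. Where on the path do we find it? The transition state comes at 30% of the stretch of the path in which the bonds change. As for its character, judged by how far the bond changes have come, the transition state is early.

And the height of that top? The climb comes out as a barrier in electronic energy above the complex of the two partners at B3LYP-D3(BJ)/def2-SVP in the gas phase that comes to 18.0 kcal/mol. Right beside it stands a barrier in electronic energy above the complex of the two partners at ωB97M-V/def2-TZVP//B3LYP-D3(BJ)/def2-SVP in the gas phase that comes to 17.9 kcal/mol.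

Let us stop at the top itself and read the same two distances again, each with its bond order.

30% into the stretch of the path in which the bonds change, the electronic energy at B3LYP-D3(BJ)/def2-SVP in the gas phase stands at 18.0 kcal/mol above the complex of the two partners; C7-C4 is 2.07 Å long (bond order 0.34), C5-O3 is 2.14 Å long (0.20). The point at 30% of that stretch is not the path's end: its energy stands 55.4 kcal/mol above the minimum at the product end of the path. The calculation gives a -37.4 kcal/mol reaction energy in electronic energy between the minima at the two ends of the path at B3LYP-D3(BJ)/def2-SVP in the gas phase.

Do C7-C4 and C5-O3 change together or one after the other? Along the path C5-O3 lags behind C7-C4. In terms of progress, C7-C4 reaches half of its change at 38% of the stretch of the path in which the bonds change, and C5-O3 reaches half of its change at 53% of that stretch.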